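`[CoH:5]<-1(<-[C-]#[O+])(<-[CH2:4]=[CH:1]1C[C@@]1(C2=CCc3ccccc23)[C@@H](c2ccccc2C1)O)(<-[C-:3]#[O+])<-[C-]#[O+]`

The organic partner is an allyl group on the quaternary carbon of an indanol, a carbon that also carries an indenyl group, and its terminal alkene C1-C4 is held side-on by cobalt Co5. Here is the step:

`[CoH:5]<-1(<-[C-]#[O+])(<-[CH2:4]=[CH:1]1C[C@@]1(C2=CCc3ccccc23)[C@@H](c2ccccc2C1)O)(<-[C-:3]#[O+])<-[C-]#[O+]>>[Co:5](<-[C-:3]#[O+])([C@@H:1]([CH3:4])C[C@@]1(Cc2ccccc2[C@H]1O)C1=CCc2c1cccc2)(<-[C-]#[O+])<-[C-]#[O+]`

Besides the hydride H5 and the alkene, the ligands on Co5 at the start include three carbon monoxide ligands. What happens here is a hydride shift from cobalt to the end carbon of a bound alkene. C4-H5 forms while Co5-H5 and Co5-C4 turn into an agostic contact. In the final drawing C1 sits on cobalt as a secondary alkyl carbon and C4 has become a methyl group, while the hydroxyl group and the indene ring carry through unchanged. At the start the alkene is already lined up with the bond from Co5 to H5, and at the start C3 stands opposite H5 on Co5, and at the end it stands beside H5. Both geometries and energies are those of a neural network potential, OrbMol v2; OrbMol v2 imitates ωB97M-V/def2-TZVPD, and a small network trained at this level on similar steps corrected both geometries and energies. All three points were computed with paired spins, as a singlet.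

The forecaster had the drawing, the kind of step, the method and a note on the starting form, and no number. The forecaster judged that the hydride stood ready for the alkene and that the step called for little reorganisation. It reasoned that the carbon monoxide ligands left the metal electron-poor and that a first-row metal holds hydrogen weakly, and it expected a very easy migration. It noted that an alkene with one substituent held the metal only moderately. It expected the quaternary framework one carbon away from C1 to crowd the new secondary alkyl a little, raising the barrier and trimming the driving force compared with the linear outcome. It reasoned that the unsaturated alkyl lost the alkene's donation, gained a carbon-hydrogen bond and a metal-carbon bond, and recovered some stabilisation as a carbon-hydrogen bond of the new methyl group folded back onto cobalt, and it judged the step mildly exothermic. It pictured an early, hydrogen-bridged saddle point, with Co5-H5 stretched only a little and C4-H5 well short of a full bond.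

Now the calculation. Barriers are counted from the starting form, as gas-phase electronic energy. On that scale this step has a barrier that comes to 2.1 kcal/mol. The barrier comes from one starting conformer. The guess of 4.5 kcal/mol for the barrier ended up 2.4 kcal/mol too high. The second minimum sits 5.9 kcal/mol below the first, and the profile gives 8.0 kcal/mol for the reverse step. For the end minus the start the guess was -5.5 kcal/mol, 0.4 kcal/mol too high.

C4-H5 moves from 1.64 Å at the top of the barrier to 1.17 Å in the final form. The guess for C4-H5 at the transition state, 1.75 Å, ended up 0.11 Å too long. Co5-H5 is 1.48 Å in the starting form, 1.50 Å at the top of the barrier and 1.74 Å in the final form. The forecast of 1.52 Å for Co5-H5 at the transition state ended up 0.02 Å too long. Co5-C4 goes from 2.21 Å in the starting form to 2.12 Å at the top of the barrier and to 2.20 Å in the final form, and Co5-C1 is 2.09 Å at the top of the barrier and 1.97 Å in the final form. C1-C4 passes from 1.36 Å through 1.40 Å at the top of the barrier to 1.50 Å, and Co5-C3 runs from 1.79 Å through 1.77 Å at the top of the barrier to 1.76 Å. The angle C1-Co5-H5 measures 89° at the top of the barrier, and the angle Co5-H5-C4 measures 85° at the top of the barrier. At the end H5 and C4 are held by Co5 in an agostic contact, which the drawing omits.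

A few notes for your own use follow. Zero-point energy is not part of the electronic energies, while a hydrogen moves in this step. In one direction, forward or back, the barrier lies near the method's error. One arrangement of the ligands was computed, and no other reactive group of the molecule was examined.

The calculation did not choose which carbon ends on cobalt; the drawing set it.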